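`COC(=O)[C:4]1=[C:7](C(F)(F)F)[CH2:3][S:5](=O)(=O)[CH2:6]1>>COC(=O)[C:4]([C:7](C(F)(F)F)=[CH2:3])=[CH2:6].O=[S:5]=O`

`COc1ccc([C:4]2=[C:7](C(F)(F)F)[CH2:3][S:5](=O)(=O)[CH2:6]2)cc1>>COc1ccc([C:4]([C:7](C(F)(F)F)=[CH2:3])=[CH2:6])cc1.O=[S:5]=O`

As drawn, from left to right, either reaction is a cheletropic loss of sulfur dioxide from a 3-sulfolene to a diene.

Same in both reactions: a five-membered ring of four carbons and one sulfur, running C4, C7, C3, S5, C6 and closing on C4. S5 carries two oxygens and is bonded to the two methylene carbons, C3 and C6. C4 and C7 share the ring double bond, and C7 carries a trifluoromethyl group.

The bond changes are also common to the methoxycarbonyl member and the 4-methoxyphenyl member. Two bonds break, C3-S5 and C6-S5, and no new pair of atoms is joined. C3-C7 rises to a double bond, C4-C6 rises to a double bond, and C7-C4 drops to a single bond.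

The one group that differs sits on C4. In the methoxycarbonyl member it is an ester group, attached through its carbonyl carbon. In the 4-methoxyphenyl member it is a benzene ring, attached through a ring carbon, with a methoxy group para to that attachment. C4 has no bond to S5. It is bonded to C6, one of the two carbons that lose sulfur, and it is an end of both C4-C6 and C7-C4.

Products of each member: sulfur dioxide, made of S5 and its two oxygens, and an open-chain diene C3, C7, C4, C6 with a methylene at each end, the trifluoromethyl group on C7 and the member's own group on C4.

The two barriers have the same kind of zero: the reactant at its lowest located minimum; all barriers here are electronic energies from one level, B3LYP-D3(BJ)/def2-SVP; two barriers that lie 1.0 kcal/mol or less apart count as too close to call; no structure is optimised anew in the solvent model: the geometries are the gas-phase ones.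

The barriers in the gas phase are 19.7 kcal/mol for the methoxycarbonyl member and 20.9 kcal/mol for the 4-methoxyphenyl member; the methoxycarbonyl member's is the lower by 1.2 kcal/mol.

For the methoxycarbonyl member the barrier in a conductor-like polarizable continuum model of toluene is 20.6 kcal/mol, for the 4-methoxyphenyl member it is 21.8 kcal/mol; the gap is 1.2 kcal/mol, and the lower barrier is the methoxycarbonyl member's.

Set against the gas phase, the conductor-like model of toluene moves the methoxycarbonyl member's barrier by +0.9 kcal/mol and the 4-methoxyphenyl member's by +0.9 kcal/mol; the gap, the 4-methoxyphenyl member's barrier less the methoxycarbonyl member's, stays at +1.2 kcal/mol: unchanged to the tenth.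

Taking the counted pairs of the class together, 397 pairs of 293 reactions, 0.6 kcal/mol is the median size of a barrier's move and 0.4 kcal/mol that of a gap's; eight of ten gaps move by 0.8 kcal/mol or less; the order that is called in the gas phase, in 225 pairs, stands in the conductor-like model of toluene in 197, is turned round in none and is too close to call in 28; this pair is among those counted.

Should a further pair of this class come up, the gap in the conductor-like model of toluene is usually found within 0.8 kcal/mol of the gap in the gas phase; a barrier by itself moves by 0.6 kcal/mol in the median, more than a gap (0.4 kcal/mol) but less than twice as far; the 0.8 kcal/mol comes from the spread of the gaps' moves and says nothing of the error of the continuum model.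

Worked on this pair: a move of 0.0 kcal/mol, within the allowance of 0.8 kcal/mol; the pair's order holds: the methoxycarbonyl member has the lower barrier in the gas phase and in the conductor-like model of toluene.

How often such an estimate holds was counted on some computed cases of the class; for further cases it may hold less often.

With the geometries unchanged, a better level, ωB97M-V/def2-TZVP, gives gas-phase barriers of 33.2 kcal/mol for the methoxycarbonyl member and 35.3 kcal/mol for the 4-methoxyphenyl member.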